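In the diene `[CH2:1]=[CH:6]/[CH:3]=[CH:2]/Br` a bromine sits on the terminal carbon C2, while the other terminus, C1, is an unsubstituted methylene end. In the alkene partner `[CH2:7]=[CH:9]C(N)=O` the primary amide group sits on C9, and C7 is a methylene end. The labelled reaction is `Br/[CH:2]=[CH:3]/[CH:6]=[CH2:1].NC(=O)[CH:9]=[CH2:7]>>NC(=O)[C@H:9]1[CH2:1][CH:6]=[CH:3][C@@H:2](Br)[CH2:7]1`. The new bonds C1-C9 and C2-C7 form and close a six-membered carbocycle. In the diene, C1-C6 and C3-C2 each drop to a single bond, while C6-C3 rises to a double bond. In the alkene partner, C9-C7 drops to a single bond. The reacting atoms form a ring of six atoms at the transition state, which is endo, with the diene s-cis. In the product the bromine-bearing carbon and the amide-bearing carbon are separated by the single ring atom C7.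

The forecaster reasoned that the amide conjugated to the alkene would make it a better partner than a bare alkene. It reasoned further that the bromine would matter chiefly through its size on a carbon that must pyramidalize. The forecaster judged this placement of the two substituents to be short of the best electronic pairing, so the barrier was expected to lie somewhat above that of an ideally paired case. For the reaction energy the forecaster argued that trading three pi bonds for two sigma bonds and a new pi bond should release much energy, and that lost conjugation would trim the value.

A convention comes before any energy: unless something else is named, an energy here is an electronic energy at ωB97M-V/def2-TZVP on geometries from B3LYP-D3(BJ)/def2-SVP in the gas phase, and a barrier is counted from the separated molecules. For this saddle point the calculation gives a 17.6 kcal/mol barrier in electronic energy above the separated molecules at ωB97M-V/def2-TZVP//B3LYP-D3(BJ)/def2-SVP in the gas phase. The blind forecast of 19.0 kcal/mol for the barrier in electronic energy above the separated molecules at ωB97M-V/def2-TZVP//B3LYP-D3(BJ)/def2-SVP in the gas phase lies 1.4 kcal/mol over the calculated value and counts as a hit. The product side lies at a -47.0 kcal/mol reaction energy in electronic energy between the separate, relaxed molecules of the two sides at ωB97M-V/def2-TZVP//B3LYP-D3(BJ)/def2-SVP in the gas phase. On the reaction energy, the blind forecast of -38.0 kcal/mol for the reaction energy in electronic energy between the separate, relaxed molecules of the two sides at ωB97M-V/def2-TZVP//B3LYP-D3(BJ)/def2-SVP in the gas phase lies 9.0 kcal/mol over the calculated value.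

The same saddle point carries other numbers at other levels: with the saddle point and the minima on both sides kept as optimised at B3LYP-D3(BJ)/def2-SVP, the barrier in electronic energy above the separated molecules in the gas phase comes to 11.3 kcal/mol at B3LYP-D3(BJ)/def2-SVP, 21.7 kcal/mol at B3LYP/6-31G(d), 12.5 kcal/mol at PBE0-D3(BJ)/def2-TZVP, 15.8 kcal/mol at ωB97X-D/def2-SVP and 17.6 kcal/mol at ωB97M-V/def2-TZVP. Each can be set against the geometry's own level. In the calculation, going from B3LYP-D3(BJ)/def2-SVP to PBE0-D3(BJ)/def2-TZVP//B3LYP-D3(BJ)/def2-SVP, in electronic energy in the gas phase, raises the barrier, counted from the separated molecules, by 1.2 kcal/mol. Next, going from B3LYP-D3(BJ)/def2-SVP to ωB97X-D/def2-SVP//B3LYP-D3(BJ)/def2-SVP, in electronic energy in the gas phase, raises the barrier, counted from the separated molecules, by 4.4 kcal/mol. Finally, going from B3LYP-D3(BJ)/def2-SVP to B3LYP/6-31G(d)//B3LYP-D3(BJ)/def2-SVP, in electronic energy in the gas phase, raises the barrier, counted from the separated molecules, by 10.3 kcal/mol.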